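Exam question: for the step `[N:3]1(C(C(C)C)C(C)C)CCC2(CC1)C(N(Cc1ccc(Cl)cc1)CC2)=O.C[CH2:5][Br:9]>>CC(C)C(C(C)C)[N@+:3]1([CH2:5]C)CC[C@@]2(CCN(Cc3ccc(Cl)cc3)C2=O)CC1.[Br-:9]`, which bonds change, what does the transition state look like, and how large is the barrier?

N3 carries three carbons: two ring carbons and one carbon that bears two isopropyl groups. C5 is a methylene carbon with a methyl group and Br9 on it. The substrate also holds a six-membered ring and a five-membered lactam ring that share one spiro carbon, and the lactam nitrogen bears a para-chlorobenzyl group.

Comparing the two sides of the drawing, N3-C5 forms and C5-Br9 breaks, and bromide is the second product. In the product N3 bears four carbons and a formal positive charge. As drawn, the step is a substitution of halide by a tertiary amine.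

With two isopropyl groups on the carbon beside N3, how close does C5 come to N3 in the transition structure, and how long is the breaking bond there? The bromoethane has C5-Br9 at 1.95 Å at the reactant end. The computed saddle point has an N3-C5 length of 2.08 Å and C5-Br9 at 2.54 Å at the saddle. The other side of the step shows N3-C5 of length 1.52 Å at the end of the path.

How far has each bond changed at the transition state? GFN2-xTB provided the Wiberg bond orders and the charges. The computation gives a bond order of 0.32 for N3-C5 at the saddle point and a bond order of 0.54 for C5-Br9.

What arrangement do the three reacting atoms take? The structure has an angle N3-C5-Br9 of 157° at the saddle.

Which partner gives electrons? The substrate has given up charge at the transition state, and the bromoethane has taken up charge at the transition state.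

How high, finally, is the barrier? The neural network potential OrbMol v2 yielded both energies and geometries. For the energy, gas-phase electronic energy is meant, counted from the separated molecules, except where stated. The calculation gives this step a 26.9 kcal/mol barrier. One starting conformer stands behind the barrier. The potential was trained to match ωB97M-V/def2-TZVPD.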